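`C[C@H]1[C@H]2[C@H](OC[C@@H]2[C:6]([C@@H](C)[C@@H](C)[OH:2])=[O:8])O[C@H]1C.[IrH+:4]<-1<-2<-3<-4<-5([N:1](CC[NH2:9]5)S(C)(=[O:5])=O)<-[c]5(C)[c]4(C)[c]3([c-]1(C)[c]52C)C`

The organic partner is a ketone, with C6 bonded to O8 and to a carbon of two fused five-membered rings, each holding one ring oxygen. On its other side C6 carries a branched chain that ends in a hydroxyl group, whose hydrogen is H2. Here is that ketone with its partner, an iridium hydride complex: `C[C@H]1[C@H]2[C@H](OC[C@@H]2[C:6]([C@@H](C)[C@@H](C)[OH:2])=[O:8])O[C@H]1C.[IrH+:4]<-1<-2<-3<-4<-5([N:1](CC[NH2:9]5)S(C)(=[O:5])=O)<-[c]5(C)[c]4(C)[c]3([c-]1(C)[c]52C)C>>C[C@H]1[C@H]2[C@H](OC[C@@H]2[C@H:6]([C@@H](C)[C@@H](C)[OH:2])[OH:8])O[C@H]1C.[Ir+:4]1<-2<-3<-4<-5([NH:9]CC[N:1]1S(C)(=[O:5])=O)<-[c]1([c]2(C)[c]5(C)[c-]4(C)[c]13C)C`. In kind, the step is a transfer of two hydrogens, one from iridium and one from nitrogen, to a carbonyl group. As drawn, C6-H4 and O8-H9 form, and Ir4-H4 and N9-H9 break. A neural network potential named OrbMol v2 produced both energies and geometries. At the start Ir4 carries pentamethylcyclopentadienyl and a mesylated ethylenediamine. Ir4 also carries the hydride H4, N9 carries H9, and O5 is one of the mesyl oxygens on N1. The whole is neutral, as the charges drawn on the metal and on its ring cancel. At the start and at the end the two drawn molecules form a single complex.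

The forecaster was given the structures, the type of step, the method and a remark on the start, and no number. The forecaster read the methylated ring as a strong donor and N1 as a weak one, held back by its mesyl group, which left the hydride on Ir4 moderately hydridic. The same mesyl group made H9 fairly acidic, and the forecaster took H9 to hydrogen-bond well to O8 in the starting minimum, a pre-organised arrangement that kept the barrier small. Against that it weighed a dialkyl ketone branched on both sides, a poor hydride acceptor in steric contact with the methylated ring, and it set the barrier somewhat above that of an aryl ketone, adding a little for the free hydroxyl stabilising the start. It pictured a concerted but asynchronous transfer, H4 first and H9 following almost at once, with a saddle fairly late in hydride motion as the ketone was electron-rich. For the end it saw an alcohol beside an unsaturated amido iridium centre, helped by nitrogen donation and by a new hydrogen bond from the alcohol. Still, the metal lost its hydride, and that tipped the step slightly uphill in its view.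

Now the calculated path, atom by atom. The hydride still bridges metal and carbon at the transition state, nearer to carbon, while the proton is on the move. Take the hydride side first, forming bond and then breaking bond. At the transition state C6-H4 is 1.26 Å, after the step 1.10 Å. For C6-H4 in the transition state the forecast was 1.50 Å, 0.24 Å too long. Ir4-H4 passes from 1.58 Å before the step to 1.84 Å at the saddle point. On Ir4-H4 at the saddle the forecaster said 1.73 Å, which is 0.11 Å too short. The angle Ir4-H4-C6 is 152° in the transition structure. The proton side comes next, breaking bond first. N9-H9 is 1.02 Å before the step and 1.21 Å in the transition structure. No length is given for O8-H9 at the saddle, where the method is less certain. O8-H9 is 0.98 Å after the step. The carbonyl turns into a single bond over the step, and O8 ends as the oxygen of a new alcohol. At the transition state O8-C6 is 1.32 Å; it is 1.22 Å before the step and 1.42 Å after the step. The five-membered ring through Ir4, N1 and N9 stays in place throughout. Ir4-N9 is 2.15 Å before the step, 2.09 Å in the transition state and 1.99 Å after the step. Ir4-N1 moves from 2.14 Å through 2.10 Å at the saddle to 2.01 Å. The chain on C6 has its own contact with the mesyl group. Before the step the contact H2···O5 is 2.0 Å, at the saddle point 2.1 Å, after the step 2.0 Å.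

Now the energies. OrbMol v2 aims to copy ωB97M-V/def2-TZVPD, and a small network trained at this level on like steps corrected its electronic energies. The electronic energies include no zero-point energy, and a hydrogen moves in this step. The scale is gas-phase electronic energy, from the starting minimum. The calculation puts a 24.1 kcal/mol barrier on this step. Only one starting conformer and arrangement of the partners was followed. For the barrier the forecast stood at 11.0 kcal/mol, 13.1 kcal/mol too low. The step ends 1.4 kcal/mol below its start. The end complex faces a barrier of 25.5 kcal/mol for the way back. The guess for end minus start, 5.0 kcal/mol, proved 6.4 kcal/mol too high.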